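`C/[N:4]=[N+:7](\C)[N-:3]C(=O)C(F)(F)F.N#CC[CH:9]=[CH2:5]>>C[N:4]1[N:7](C)[N:3](C(=O)C(F)(F)F)[CH2:5][C@H:9]1CC#N`

`C/[N:4]=[N+:7](\C)[N-:3]C(=O)C(F)(F)F.C[CH:9]=[CH2:5]>>C[N:4]1[N:7](C)[N:3](C(=O)C(F)(F)F)[CH2:5][C@@H:9]1C`

As drawn, from left to right, either reaction is a 1,3-dipolar cycloaddition of an azimine to an alkene.

The same azimine goes into the cyanomethyl member and the methyl member. It is a chain of three nitrogens. N4 carries a methyl group and is double-bonded to N7, the middle atom, which carries a second methyl group and the formal positive charge. N3, at the other end of the chain, carries the formal negative charge and a trifluoroacetyl group. The partner in each member is a terminal alkene, with C5 as the methylene end and C9 as the carbon that bears a substituent.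

In both reactions two bonds form: N4-C9 and N3-C5. N4-N7 drops to a single bond, and C9-C5 drops to a single bond. No bond breaks as drawn.

The one change sits directly on C9, an atom that takes on a new bond. In the cyanomethyl member C9 bears a cyanomethyl group, and the alkene is allyl cyanide. A methylene carbon stands between C9 and the cyano group. In the methyl member C9 bears a methyl group, and the alkene is propene.

Each product is a saturated ring of five atoms: N4, N7, N3, C5 and C9 in turn, with the formal charges gone. The trifluoroacetyl group stays on N3, the methyl groups stay on N4 and N7, and C9 is now a stereocentre.

The kind of energy and the medium stay the same throughout: electronic energy, in the gas phase; a barrier means, for both members, the height above the separated molecules; the geometries come from B3LYP-D3(BJ)/def2-SVP for both levels; no lower barrier is named where the two lie within 1.0 kcal/mol.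

At M06-2X/def2-TZVP the calculation gives 10.0 kcal/mol for the cyanomethyl member and 11.7 kcal/mol for the methyl member; the gap is 1.7 kcal/mol, and the lower barrier is the cyanomethyl member's.

At ωB97M-V/def2-TZVP the barrier is 8.8 kcal/mol for the cyanomethyl member and 10.8 kcal/mol for the methyl member, a gap of 2.0 kcal/mol with the cyanomethyl member as the lower.

Set against M06-2X/def2-TZVP, ωB97M-V/def2-TZVP moves the cyanomethyl member's barrier by -1.2 kcal/mol and the methyl member's by -0.9 kcal/mol; the methyl member's barrier less the cyanomethyl member's makes a gap of +1.7 kcal/mol before the change and of +2.0 kcal/mol after, a move of 0.3 kcal/mol.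

Taking the counted pairs of the class together, 210 pairs of 168 reactions, the same change of level moves a barrier by 0.5 kcal/mol in the median and a pair's gap by 0.2 kcal/mol, sizes without sign; eight of ten gaps move by 0.5 kcal/mol or less; of the 139 pairs whose gap is called at M06-2X/def2-TZVP, the order at ωB97M-V/def2-TZVP is the same in 128, the reverse in none and too close to call in 11; this pair is among those counted.

Should a further pair of this class come up, the gap at ωB97M-V/def2-TZVP is usually found within 0.5 kcal/mol of the gap at M06-2X/def2-TZVP; the barriers themselves move at least twice as far: 0.5 kcal/mol in the median against 0.2 kcal/mol; none of these numbers says how accurate either level is.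

This pair's own move of the gap, 0.3 kcal/mol, lies within the 0.5 kcal/mol that covers eight cases of ten; and the order stands: the lower barrier is the cyanomethyl member's at M06-2X/def2-TZVP and at ωB97M-V/def2-TZVP.

How often such an estimate holds was counted on some computed cases of the class; for further cases it may hold less often.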